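`C[Se@:7](=[O:9])[CH2:2][CH2:5]c1ccncc1`

H5-O9 forms, while H5-C5 and C2-Se7 break, in the reaction as drawn: `C[Se@:7](=[O:9])[CH2:2][CH2:5]c1ccncc1>>C[Se:7][OH:9].c1cc([CH:5]=[CH2:2])ccn1`. As drawn, from left to right, this step is a selenoxide syn elimination. The reactant `C[Se@:7](=[O:9])[CH2:2][CH2:5]c1ccncc1` has Se7 as a stereocentre as drawn, bearing a methyl group, the oxygen O9 through a double bond, and the methylene carbon C2. C2 is joined to C5, a second methylene carbon, and C5 carries the pyridine ring through the ring carbon opposite the nitrogen. H5 is one of the two hydrogens on C5, and it passes from C5 to O9. The two-carbon chain leaves selenium, and C5-C2 rises to a double bond. The product `[CH2:2]=[CH:5]c1ccncc1` has C5 on the ring and C2 as the terminal methylene of its vinyl group. The other product `C[Se:7][OH:9]` has Se7 between the methyl group and O9, joined to O9 by a single bond, with H5 as the hydrogen on O9. One molecule gives two. Barriers are heights above the reactant at its lowest located minimum; every structure stays as optimised in the gas phase; a solvent model changes the energy alone; the barriers told here are electronic energies, all at B3LYP-D3(BJ)/def2-SVP. The barrier of this step is 17.3 kcal/mol in the gas phase, 17.7 kcal/mol in a conductor-like polarizable continuum model of toluene: a change of +0.4 kcal/mol. Across the 134 steps counted in this class, the barrier shifts by a median of +1.1 kcal/mol, in eight of ten steps by +0.4 kcal/mol to +1.5 kcal/mol; this step belongs to those counted and lies at the lower edge of that span. When a further step of the class is taken up, the barrier in the conductor-like model of toluene is estimated as the one in the gas phase plus 1.1 kcal/mol, in most cases within 0.7 kcal/mol, the span's greatest distance from the median; the margin is on the shift alone, not on how true the continuum model is; the margin of this class is larger than half of its median shift (0.7 kcal/mol against 1.1 kcal/mol): in eight of ten counted steps the barrier shifts the same way, by +0.4 kcal/mol at one end and +1.5 kcal/mol at the other. Taking this step as the case, 17.3 kcal/mol plus 1.1 kcal/mol is 18.4 kcal/mol; the calculation in the conductor-like model of toluene gives 17.7 kcal/mol, a distance of 0.7 kcal/mol, inside the margin; without the 1.1 kcal/mol of the rule the gap is 0.4 kcal/mol, the smaller of the two: here the 1.1 kcal/mol takes the estimate further off.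

How often such an estimate holds was counted on some computed cases of the class; for further cases it may hold less often.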